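Which bonds change in this step, and what should I keep in mind about its barrier?

Here is the step as drawn, and we begin with the groups on its reacting carbons: `C/[CH:7]=[C:8](N)/[C:9](C)=[C:3](\C)N>>C[CH:7]1[C:8](N)=[C:9](C)[C:3]1(C)N`. In this step, as in every member of its class, a carbon-carbon bond forms, a carbon-carbon single bond becomes a double bond and two carbon-carbon double bonds become single bonds; the members are steps that start from one molecule, all from a public data set and recomputed here. The sorting looks at the changing bonds and at which of them share an atom, at nothing beyond in the molecule; the members hold up to 10 non-hydrogen atoms.

The reactant is one open carbon chain with two double bonds, C8-C7 and C9-C3, linked through the single bond C8-C9. C7 carries a hydrogen and a methyl group, C8 an amino group, C9 a methyl group, and C3 both a methyl group and an amino group. C3 and C7 are the two ends of this stretch of four carbons, and in the reactant no bond joins them. Here C3-C7 forms. C8-C7 drops to a single bond, C9-C3 drops to a single bond and C8-C9 rises to a double bond, in the same step. The product is a four-membered carbon ring closed by that new bond: in it C7 bears a hydrogen and a methyl group, C3 a methyl group and an amino group, and the one ring double bond joins C8, with its amino group, to C9, with its methyl group.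

Both barriers count from the minimum at the reactant end of the path, at B3LYP-D3(BJ)/def2-SVP in the gas phase, with geometries and harmonic frequencies of that level; in this class one molecule passes through the saddle point. The zero-point energy is the vibrational energy left at absolute zero; the saddle point's share less the starting point's is added to the electronic barrier. With zero-point energy the barrier of this step reads 30.6 kcal/mol, in electronic energy 31.5 kcal/mol: they differ by the correction, -0.9 kcal/mol. The class is counted over 344 steps: their median correction is -1.3 kcal/mol, and four in five of them fall between -1.8 kcal/mol and -0.8 kcal/mol; the step told here lies inside that range. With 1.3 kcal/mol taken off, the electronic barrier met the barrier with zero-point energy within 0.5 kcal/mol in at least four of five counted steps; the same serves for a further step of the class. Here: 31.5 kcal/mol less 1.3 kcal/mol leaves 30.2 kcal/mol, against 30.6 kcal/mol computed: 0.4 kcal/mol apart, inside the margin.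

How often such an estimate holds was counted on some computed cases of the class; for further cases it may hold less often.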